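How far apart do two kinds of calculation put the barrier of `O=c1o[c:2](-c2ccccc2)[cH:4][cH:9][cH:1]1.OC[C:3]#[CH:6]>>O=C1O[C@:2]2(c3ccccc3)[CH:4]=[CH:9][C@H:1]1[CH:6]=[C:3]2CO`, and what do I allow for on a next step of its class?

The bonds that have to be made are C1-C6 and C2-C3, both between carbon atoms. As drawn, from left to right, this step is a Diels-Alder reaction of a 2-pyrone with an alkyne.

Let us read the two molecules slowly. The pyrone is a six-membered ring of five carbons and one oxygen. Walking round it from the carbonyl carbon, you meet C1, C9, C4 and C2, then the ring oxygen, which closes back onto the carbonyl carbon. C1 and C2 stand opposite each other across this ring, and they are its two atoms that take up new partners. C1 carries one hydrogen and sits next to the carbonyl carbon. C2 carries the phenyl group and sits next to the ring oxygen. Between them, C4 and C9 carry one hydrogen each.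

The partner is a small alcohol with a terminal triple bond, C6-C3. C6 is the end of the chain and carries one hydrogen; C3 carries the hydroxymethyl group. As drawn, C6 joins C1, and C3 joins C2.

Four further bonds change in the same step. C1-C9 and C4-C2 each drop to a single bond, C9-C4 rises to a double bond, and the triple bond C6-C3 drops to a double bond.

The product holds a new six-membered carbon ring, and the lactone unit of the old pyrone now spans it as a bridge from C1 to C2. C2 now bears the phenyl group, the ring oxygen, C3 and C4.

Both barriers are electronic energies in the gas phase, counted from the separated molecules, on geometries from B3LYP-D3(BJ)/def2-SVP. From B3LYP-D3(BJ)/def2-SVP to B3LYP-D3(BJ)/def2-TZVP this step's barrier goes from 17.9 kcal/mol to 21.4 kcal/mol: by +3.5 kcal/mol. The 163 steps of its class computed alike show +3.7 kcal/mol in the median for that change, eight of ten between +2.9 kcal/mol and +4.6 kcal/mol: this step lies inside that span. For a next step of this class computed alike: add the class's median to the barrier at B3LYP-D3(BJ)/def2-SVP and allow for 0.9 kcal/mol: in eight of ten or more of these steps the sum lay that near the barrier at B3LYP-D3(BJ)/def2-TZVP. For this step too the sum came within the allowance: 21.6 kcal/mol, 0.2 kcal/mol from its barrier at B3LYP-D3(BJ)/def2-TZVP; with nothing added the two barriers lie 3.5 kcal/mol apart; this step is one of the 163 steps counted.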